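You start with the same two molecules on both paths: the alkyne `CC(C)(Br)[C:2]#[CH:3]` and the sulfur compound `C[S:1][OH:7]`. What differs between the paths is where sulfur lands. Look at the alkyne. C3 is the terminal carbon and bears one hydrogen, while C2 bears the carbon with two methyl groups and the bromine. One path puts S1 on C3 and the former H7 on C2: `CC(C)(Br)[C:2]#[CH:3].C[S:1][OH:7]>>CC(C)(Br)/[CH:2]=[CH:3]/[S@@:1](C)=[O:7]`. The other path swaps the two carbons, with S1 on C2 and the former H7 on C3: `CC(C)(Br)[C:2]#[CH:3].C[S:1][OH:7]>>CC(C)(Br)[C:2](=[CH2:3])[S@@:1](C)=[O:7]`.

What does each path make and break? In the first drawing, C3-S1 and C2-H7 form and O7-H7 breaks. In the second, C2-S1 and C3-H7 form and O7-H7 breaks. C2-C3 is drawn triple in the alkyne and double in both products, and S1-O7 is drawn single in the sulfur compound and double in both products. Now read the products. With sulfur on C3, the carbons C2 and C3 each carry one hydrogen. With sulfur on C2, that carbon holds both sulfur and the bromine-bearing carbon, and C3 is a methylene end with two hydrogens.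

So what is open? Which carbon takes sulfur with the lower barrier, and by how much? How far has each bond come at each transition state? And where do the two transition states differ?

Begin with the transition states. By bond order is meant the Wiberg bond order in the IAO basis, by charge the IAO charge, at B3LYP-D3(BJ)/def2-SVP. Where on the path do they stand? The transition state is early in both paths.

Take the path that puts sulfur on C3. Which bond has moved most? At the transition state of the sulfur at less substituted carbon path, C2-H7 is less advanced than C3-S1, and C3-S1 is further along than O7-H7 at the transition state of the sulfur at less substituted carbon path. What about the two bonds of the hydrogen? At the transition state of the sulfur at less substituted carbon path, O7-H7 and C2-H7 are about equally far along.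

Now the path that puts sulfur on C2, with the same two questions. At the transition state of the sulfur at more substituted carbon path, C3-H7 is less advanced than C2-S1, and at the transition state of the sulfur at more substituted carbon path, C2-S1 is further along than O7-H7. For the hydrogen, at the transition state of the sulfur at more substituted carbon path, O7-H7 and C3-H7 are about equally far along.

You can now ask for the heights. Here the level is ωB97M-V/def2-TZVP//B3LYP-D3(BJ)/def2-SVP in the gas phase, energies are told in electronic energy and a barrier is measured from the separated molecules, save where something else is named. Put the two barriers side by side: from the sulfur at less substituted carbon path to the sulfur at more substituted carbon path the barrier in electronic energy above the separated molecules at ωB97M-V/def2-TZVP//B3LYP-D3(BJ)/def2-SVP in the gas phase goes down by 1.4 kcal/mol, from 12.0 kcal/mol to 10.6 kcal/mol. As for the fork, the sulfur at more substituted carbon path is favoured over the sulfur at less substituted carbon path, of the paths computed.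

What sets the two transition states apart? Begin with overall progress: the two paths are about the same in the mean share of their change in bond order that the three forming and breaking bonds have made, the charge on O7 and the charge on H7, all at the transition state. Now look for a difference. How evenly do the bonds change on each path? The synchronicity at the transition state of the sulfur at less substituted carbon path, 0.79, is smaller than that at the transition state of the sulfur at more substituted carbon path, 0.86.

Next come the charges. With sulfur going to C3, the calculation has -0.18 e on C2 at the transition state of the sulfur at less substituted carbon path and -0.21 e on C3. With sulfur going to C2, you find -0.35 e on C3 at the transition state of the sulfur at more substituted carbon path and -0.05 e on C2. And sulfur itself? The charge on S1 at the transition state of the sulfur at more substituted carbon path, 0.62 e, is more negative than that at the transition state of the sulfur at less substituted carbon path, 0.66 e.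

What about the products? The reaction energy in electronic energy between the separate, relaxed molecules of the two sides at ωB97M-V/def2-TZVP//B3LYP-D3(BJ)/def2-SVP in the gas phase on the sulfur at more substituted carbon path, -30.7 kcal/mol, is higher than that on the sulfur at less substituted carbon path, -32.9 kcal/mol.

One more pair of barriers remains for you to set beside the gap above: the barrier in electronic energy above the separated molecules at B3LYP-D3(BJ)/def2-SVP in the gas phase on the sulfur at more substituted carbon path, 4.2 kcal/mol, is lower than that on the sulfur at less substituted carbon path, 6.7 kcal/mol.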